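On seeing `[cH:2]1[cH:8][cH:4][n:10][n:11][cH:5]1.C[C:3](C)=[CH2:7]>>C[C:3]1(C)[C@@H:5]2[CH:2]=[CH:8][C@@H:4]([N:10]=[N:11]2)[CH2:7]1`, the forecaster thought of the six-membered ring as a four-carbon diene and of the alkene as its two-carbon partner. The step drawn here, read from left to right, is a Diels-Alder reaction of an azine with an alkene or allene. Partner A is `[cH:2]1[cH:8][cH:4][n:10][n:11][cH:5]1`, which bears C2, C4, C5, C8, N10 and N11, and partner B is `[CH2:7]=[C:3](C)C`, which bears C3 and C7. The ring holds N10 and N11 side by side, and C4 and C5 each stand next to one of these nitrogens. C3 bears two methyl groups, while C7 is a methylene end. Two bonds form, C4-C7 and C5-C3, and the product is bicyclic: C4 and C5 become bridgeheads linked by three two-atom bridges, namely C2 and C8, N10 and N11, and C7 and C3. C7-C3 drops to a single bond, and the product is drawn with double bonds between C2 and C8 and between N10 and N11.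

The forecaster judged the alkene to be electron-rich because of the two methyl groups on C3. It judged the ring to be electron-poor because of its two nitrogens. The forecaster reasoned that electrons should flow from the alkene into the ring. It reasoned that partial positive character should gather on C3 as density left the alkene, since that carbon could best bear it. The forecaster argued that this end should lag and that C4-C7 should form first. C7 was thought to be the easier end to reach because it carries no substituent. The forecaster expected C4-C7 to be clearly shorter at the transition state and C5-C3 to be noticeably longer. The forecaster thought that the two methyl groups should brush against the ring and push C5-C3 out further. For the barrier, the forecaster reasoned that the ring should sacrifice part of its delocalization on the way to the saddle point. It thought the two methyl groups would activate the alkene only modestly. The forecaster argued that the two nitrogens should lower the ring's empty orbital and help the approach. The forecaster concluded that the barrier should lie between the demand of a benzene-like diene and that of a typical activated partner. The forecaster reasoned that a product without the ring's delocalization should make a strongly exothermic step unlikely. It expected the forming bonds to have ordinary lengths, neither very long nor very short. The forecaster concluded that the transition state should be central.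

The calculation begins with the frontier orbitals of the separate molecules. Partner A offers the HOMO of partner A at -6.3 eV at B3LYP-D3(BJ)/def2-SVP and the LUMO of partner A at -1.6 eV at B3LYP-D3(BJ)/def2-SVP. Partner B offers the HOMO of partner B at -6.7 eV at B3LYP-D3(BJ)/def2-SVP and the LUMO of partner B at 0.5 eV at B3LYP-D3(BJ)/def2-SVP. Across the pair, the gap from the HOMO of partner B to the LUMO of partner A at B3LYP-D3(BJ)/def2-SVP, 5.1 eV, is smaller than the gap from the HOMO of partner A to the LUMO of partner B at B3LYP-D3(BJ)/def2-SVP, 6.8 eV. The path between the two sides runs over a saddle point with a single imaginary frequency of 528i cm-1. Of the stretching of the two forming bonds in the imaginary mode, C4-C7 makes up 59%. The height of that saddle point is the next question. Energies are given in electronic energy at ωB97M-V/def2-TZVP//B3LYP-D3(BJ)/def2-SVP in the gas phase and a barrier is counted from the separated molecules, unless something else is named. The climb comes out as a 27.6 kcal/mol barrier in electronic energy above the separated molecules at ωB97M-V/def2-TZVP//B3LYP-D3(BJ)/def2-SVP in the gas phase. The blind forecast of 27.0 kcal/mol for the barrier in electronic energy above the separated molecules at ωB97M-V/def2-TZVP//B3LYP-D3(BJ)/def2-SVP in the gas phase was 0.6 kcal/mol too low, which counts as a hit. The step as drawn has a reaction energy that comes to -10.9 kcal/mol in electronic energy between the separate, relaxed molecules of the two sides at ωB97M-V/def2-TZVP//B3LYP-D3(BJ)/def2-SVP in the gas phase.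

Now to the geometry of the saddle point. The optimised structure has C4-C7 at 2.06 Å at the transition state. On this distance, the forecast of 2.15 Å for C4-C7 was 0.09 Å too long, which counts as a hit. The same structure has C5-C3 at 2.21 Å. The forecast of 2.50 Å for C5-C3 was 0.29 Å too long. The path then arrives at C4-C7 at 1.56 Å at the product end of the path and C5-C3 at 1.58 Å.

How far have the bonds come at the saddle point? Bond orders are Wiberg bond orders in the IAO basis and charges are IAO charges, at B3LYP-D3(BJ)/def2-SVP. The forming bonds appear as C4-C7 with a bond order of 0.47 at the transition state and C5-C3 with a bond order of 0.36. Around the nitrogens, the calculation has N10-N11 with a bond order of 1.66, C4-N10 with a bond order of 1.19 and N11-C5 with a bond order of 1.23. The carbon side of the ring shows C8-C4 with a bond order of 1.21, C2-C5 with a bond order of 1.23 and C2-C8 with a bond order of 1.62. The alkene bond appears as C7-C3 with a bond order of 1.41. Between the partners, partner A has taken up 0.11 e of charge at the transition state, and partner B has given up 0.11 e of charge at the transition state. C4-C7 has covered 49% of the way to its product bond order at the transition state, and C5-C3 has covered 40% of the way to its product bond order. The two forming bonds have made 44% of their change in bond order on average, with a synchronicity of 0.90 at the transition state. Along the path the bonds change in one stage. As for the look of the saddle point, the blind forecast that the transition state would be central holds: the saddle point is central.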